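`Cl[C:1]([CH:3]=[C:4]=[O:8])=[O:10].Fc1ccc([C:6]#[CH:5])cc1>>Fc1ccc(-[c:6]2[c:4](=[O:8])[cH:3][c:1](Cl)[o:10][cH:5]2)cc1`

`FC(F)(F)[C:1]([CH:3]=[C:4]=[O:8])=[O:10].Fc1ccc([C:6]#[CH:5])cc1>>Fc1ccc(-[c:6]2[c:4](=[O:8])[cH:3][c:1](C(F)(F)F)[o:10][cH:5]2)cc1`

As drawn, from left to right, either reaction is a [4+2] cycloaddition of an alpha-oxoketene with an alkyne to a 4H-pyran-4-one.

One change between the two drawings: the chloro member carries a chlorine atom on C1, the trifluoromethyl member carries a trifluoromethyl group on C1, and every other atom is the same. Worth keeping: C1 forms no new bond itself, but it is bonded to O10, which does, so the group sits next to a reacting atom.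

The alpha-oxoketene in each member is a three-carbon chain. C1 holds the group and is double-bonded to O10. C1 is joined to C3, which bears one hydrogen, and C3 is double-bonded to C4, the ketene carbon, which is double-bonded to O8. The alkyne is the same in both: C5 bears the terminal hydrogen and is triple-bonded to C6, and C6 bears a benzene ring with fluorine para to the alkyne.

Two bonds form in both reactions: O10-C5 and C4-C6. No bond breaks outright. Along the stretch from O10 to C4, O10-C1 drops to a single bond, C1-C3 rises to a double bond, and C3-C4 drops to a single bond. The triple bond C5-C6 ends as a double bond.

Each product holds a six-membered ring with one oxygen in it. Going round: O10, C1, C3, C4, C6, C5, back to O10. O8 is the carbonyl oxygen on C4, the fluorophenyl group sits on C6, C5 keeps its hydrogen, and the changed group sits on C1, beside the ring oxygen O10.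

Both members' barriers are counted from the separated molecules; the kind of energy and the medium stay the same throughout: electronic energy, in the gas phase; the geometries come from B3LYP-D3(BJ)/def2-SVP for both levels; which barrier is the lower is said only for gaps over 1.0 kcal/mol.

At M06-2X/def2-TZVP the barrier is 29.0 kcal/mol for the chloro member and 25.1 kcal/mol for the trifluoromethyl member; the trifluoromethyl member's is the lower by 3.9 kcal/mol.

For the chloro member the barrier at ωB97M-V/def2-TZVP is 27.4 kcal/mol, for the trifluoromethyl member it is 23.7 kcal/mol; the gap is 3.7 kcal/mol, and the lower barrier is the trifluoromethyl member's.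

With the change of level the chloro member's barrier moves by -1.6 kcal/mol and the trifluoromethyl member's by -1.4 kcal/mol; the gap, the trifluoromethyl member's barrier less the chloro member's, goes from -3.9 kcal/mol to -3.7 kcal/mol: a move of 0.2 kcal/mol.

For the 333 pairs counted in this class, which 229 reactions make up, a barrier's move has a median size of 0.9 kcal/mol, a gap's move one of 0.3 kcal/mol, and eight of ten gaps move by no more than 0.5 kcal/mol; where the gap is called at M06-2X/def2-TZVP, in 231 pairs, the order holds at ωB97M-V/def2-TZVP in 212, turns in none and is too close to call in 19; this pair is one of those counted.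

If a further pair of this class is in question, the gap at M06-2X/def2-TZVP stands for the gap at ωB97M-V/def2-TZVP, give or take 0.5 kcal/mol in eight cases of ten; a single barrier is another matter: its median move, 0.9 kcal/mol, is at least twice the gap's, 0.3 kcal/mol; these numbers are on the change of level alone, not on how true either level is.

This pair's gap moves by 0.2 kcal/mol, within the 0.5 kcal/mol that eight of ten keep; the trifluoromethyl member has the lower barrier at M06-2X/def2-TZVP and at ωB97M-V/def2-TZVP alike: the order holds.

How often such an estimate holds was counted on some computed cases of the class; for further cases it may hold less often.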